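The bonds to be made and broken carry their atom labels here: `O=C[C@H:8]1[CH2:3][c:9]2cccc[c:2]21>>O=C/[CH:8]=[c:2]1/cccc[c:9]1=[CH2:3]`. As drawn, from left to right, this step is an electrocyclic ring opening of a cyclobutene. One bond breaks, C8-C3. No new link between atoms appears: C8-C2 rises to a double bond and C9-C3 rises to a double bond, each on a pair of atoms already joined in the reactant.

The reactant `O=C[C@H:8]1[CH2:3][c:9]2cccc[c:2]21` is a benzocyclobutene with a formyl group on the small ring. Its four-membered ring runs C8, C3, C9, C2, and it shares the two carbons C2 and C9 with a six-membered ring drawn as a benzene ring. C3 is a methylene carbon, bonded to C8 and C9. C8 is a stereocentre, drawn with one configuration; it bears one hydrogen and the formyl group and is bonded to C3 and C2. C2 and C9 are the two fusion carbons, and neither bears a hydrogen. The other four carbons of the six-membered ring each carry one hydrogen. The formyl group is the one substituent in the molecule, and it stands on the ring carbon next to C2.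

In the product `[CH2:3]=[c:9]1cccc/[c:2]1=[CH:8]/C=O` the four-membered ring is gone and the six-membered ring stays, now drawn with two exocyclic double bonds on neighbouring carbons, C2 to C8 and C9 to C3. C3 is a terminal methylene end. C8 is a vinylic carbon bearing its hydrogen and the formyl group, and its stereocentre is gone.

On geometries from B3LYP-D3(BJ)/def2-SVP throughout: electronic energies in the gas phase, with barriers from the reactant at its lowest located minimum. The barrier of this step: 31.8 kcal/mol at B3LYP-D3(BJ)/def2-SVP; 37.4 kcal/mol at ωB97M-V/def2-TZVP; the move, +5.6 kcal/mol. Over 208 steps of the class, computed alike, that change has a median of +3.4 kcal/mol; its middle eight tenths run from +1.7 kcal/mol to +4.7 kcal/mol: this step lies over the upper end of that span. A next step of this class computed alike: its barrier at B3LYP-D3(BJ)/def2-SVP plus the class's median, give or take 1.7 kcal/mol, is what to expect at ωB97M-V/def2-TZVP: it held in eight of ten or more of these steps. On this step itself 31.8 kcal/mol with the median added gives 35.2 kcal/mol, 2.2 kcal/mol from the 37.4 kcal/mol at ωB97M-V/def2-TZVP: outside that allowance.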